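The structures as drawn come first: `C=C/[CH:8]=[N+:9](/C)[O-:6].CC(=O)N[C:3](C)=[CH2:7]>>C=C[C@H:8]1[N:9](C)[O:6][CH2:7][C@@:3]1(C)NC(C)=O`. In the nitrone, C8 carries a vinyl group and N9 carries a methyl group, with the formal positive charge on N9 and the formal negative charge on O6. On the alkene, C3 carries a methyl group and the nitrogen of an acetamido group, while C7 is a methylene end. As drawn, from left to right, this step is a 1,3-dipolar cycloaddition of a nitrone to an alkene. Two bonds form, C8-C3 and O6-C7, and close a five-membered ring of C8, N9, O6, C7 and C3. C8-N9 and C3-C7 each drop to a single bond. The path under discussion is endo, with the methyl group on the alkene as the reference group.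

From the structures, the acetamido group would be expected to donate into the alkene and to make C7 its most nucleophilic site. The forecaster reasoned that pairing O6 with C7 was an electronic mismatch. It thought that C8 was the electronically preferred partner for C7. The forecaster argued that the quaternary centre formed at C3 should add further cost. It expected these factors to push the barrier above that of a simpler nitrone and alkene pair. It reasoned that trading two pi bonds for two new single bonds should make the step clearly exothermic. The forecaster expected the lost conjugation of the vinyl group and of the nitrogen lone pair to take something off that gain. The quaternary centre should cost some energy as well.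

For what follows, energies are given in electronic energy at ωB97M-V/def2-TZVP//B3LYP-D3(BJ)/def2-SVP in the gas phase and a barrier is counted from the complex of the two partners, unless something else is named. The calculation arrives at a barrier of 26.6 kcal/mol at ωB97M-V/def2-TZVP//B3LYP-D3(BJ)/def2-SVP in the gas phase, in electronic energy, above the complex of the two partners. The blind forecast of 19.0 kcal/mol for the barrier in electronic energy above the complex of the two partners at ωB97M-V/def2-TZVP//B3LYP-D3(BJ)/def2-SVP in the gas phase was 7.6 kcal/mol too low.

The same saddle point can be quoted in other kinds of energy. Zero-point energy comes next, with a barrier of 27.0 kcal/mol at ωB97M-V/def2-TZVP//B3LYP-D3(BJ)/def2-SVP in the gas phase, in electronic energy with zero-point energy, above the complex of the two partners. The enthalpy stands at a barrier of 25.8 kcal/mol at ωB97M-V/def2-TZVP//B3LYP-D3(BJ)/def2-SVP in the gas phase, in enthalpy, above the complex of the two partners. Free energy brings a barrier of 29.9 kcal/mol at ωB97M-V/def2-TZVP//B3LYP-D3(BJ)/def2-SVP in the gas phase, in free energy (harmonic, 1 atm), above the complex of the two partners. Treating the low modes after Grimme gives a barrier of 28.8 kcal/mol at ωB97M-V/def2-TZVP//B3LYP-D3(BJ)/def2-SVP in the gas phase, in free energy (low modes after Grimme, 1 atm), above the complex of the two partners. The standard state of a free energy for a dissolved species is the reference concentration to which that species is referred. Referred to such a state, the harmonic treatment yields a barrier of 29.9 kcal/mol at ωB97M-V/def2-TZVP//B3LYP-D3(BJ)/def2-SVP in the gas phase, in free energy (harmonic, 1 M), above the complex of the two partners. The low-mode treatment then comes to a barrier of 28.8 kcal/mol at ωB97M-V/def2-TZVP//B3LYP-D3(BJ)/def2-SVP in the gas phase, in free energy (low modes after Grimme, 1 M), above the complex of the two partners.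

Turning to the level of theory, with the saddle point and the minima on both sides kept as optimised at B3LYP-D3(BJ)/def2-SVP, the barrier in electronic energy above the complex of the two partners in the gas phase comes to 24.2 kcal/mol at B3LYP-D3(BJ)/def2-SVP, 26.6 kcal/mol at B3LYP/6-31G(d), 25.2 kcal/mol at PBE0-D3(BJ)/def2-TZVP, 29.7 kcal/mol at ωB97X-D/def2-TZVP and 26.6 kcal/mol at ωB97M-V/def2-TZVP. Three comparisons start from the level of the geometry. In the first, from B3LYP-D3(BJ)/def2-SVP to B3LYP/6-31G(d)//B3LYP-D3(BJ)/def2-SVP the barrier, counted from the complex of the two partners, rises by 2.4 kcal/mol; both barriers are in electronic energy in the gas phase. In the second, from B3LYP-D3(BJ)/def2-SVP to PBE0-D3(BJ)/def2-TZVP//B3LYP-D3(BJ)/def2-SVP the barrier, counted from the complex of the two partners, moves by 1.0 kcal/mol: the two values count as about the same; both barriers are in electronic energy in the gas phase. In the third, from B3LYP-D3(BJ)/def2-SVP to ωB97X-D/def2-TZVP//B3LYP-D3(BJ)/def2-SVP the barrier, counted from the complex of the two partners, rises by 5.5 kcal/mol; both barriers are in electronic energy in the gas phase.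

What remains is where the step leads. The path ends with a reaction energy of -6.4 kcal/mol at B3LYP-D3(BJ)/def2-SVP in the gas phase, in electronic energy, between the minima at the two ends of the path. The step closes on a reaction energy of -15.7 kcal/mol at ωB97M-V/def2-TZVP//B3LYP-D3(BJ)/def2-SVP in the gas phase, in electronic energy, between the minima at the two ends of the path. The blind forecast of -20.0 kcal/mol for the reaction energy in electronic energy between the minima at the two ends of the path at ωB97M-V/def2-TZVP//B3LYP-D3(BJ)/def2-SVP in the gas phase was 4.3 kcal/mol too low.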